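A: On seeing `c1cc(c(N2c3c(/C(C2=O)=C\[c:2]2[cH:6][c:9](c(cc2)OC)OC)cccc3)c(c1)Cl)Cl.[CH3:7]>>[CH3:7][C@H:6]1[C:2](C=CC(OC)=[C:9]1OC)/C=C1\c2ccccc2N(C1=O)c1c(cccc1Cl)Cl`, the forecaster reasoned that the methyl radical would attack C6.

B: What happens here is an attack of a small carbon radical on a carbon of a six-membered aromatic ring. What would that addition cost?

A: The forecaster reasoned that the new bond would turn C6 tetrahedral and leave a cyclohexadienyl radical. It argued that the strong new sigma bond would offset the cost of losing the aromatic ring.

B: How would the substituents compare with a plain benzene carbon?

A: The forecaster expected them to make C6 more reactive. Attack at C6 should put spin on C2 beside the exocyclic alkene. The forecaster reasoned that conjugation into the oxindole carbonyl and its fused ring would spread the radical out. Part of that gain should be felt at the transition state. The methoxy group on C9 should also help carry spin at its carbon.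

B: And the character of the radical?

A: The forecaster judged the methyl radical nearly neutral to slightly nucleophilic. It thought the conjugated system would help a little and the methoxy groups would oppose that slightly. The two flanking groups should add only a small penalty.

B: Where would that put the barrier?

A: The forecaster expected an electronic barrier a little under that of benzene.

B: And the transition state?

A: The forecaster expected an early transition state for an addition that should release energy. Extended delocalization might make it slightly earlier. The neighbouring groups should do little to the C6-C7 distance.

B: Now the calculation. What about the two ring bonds at C6?

A: The reactant shows a C2-C6 length of 1.40 Å at the start of the path and a C6-C9 distance of 1.38 Å at the reactant end. The transition state shows a C2-C6 separation of 1.43 Å in the transition state and a C6-C9 distance of 1.40 Å at the saddle. The product shows a C2-C6 separation of 1.50 Å at the product end and a C6-C9 distance of 1.50 Å at the path's end.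

B: And the bond that forms?

A: The transition state shows a C6-C7 separation of 2.20 Å in the transition state. The guess of 2.30 Å for C6-C7 was 0.10 Å too long. The product shows C6-C7 at 1.55 Å at the path's end.

B: Now the energies. On what footing do they stand?

A: Gas-phase electronic energy is meant, counted from the separated molecules. The neural network potential OrbMol v2 yielded structures and energies.

B: What separates the two sides?

A: The step comes with a -18.0 kcal/mol reaction energy, between the separated, relaxed molecules of the two sides.

B: How high is the climb?

A: The calculation finds a barrier of 7.3 kcal/mol. The blind forecast of 6.0 kcal/mol for the barrier ended up 1.3 kcal/mol too low. One starting conformer lies behind the barrier. The potential stands in for ωB97M-V/def2-TZVPD. A fit to DFT on steps of this kind raised the energy of the separated reactants by four tenths of a kcal/mol.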